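Question: for the cycloaddition `Cl[C:3]#[N+:2][O-:4].O=C1C=CC(=O)[CH:1]=[C:5]1F>>O=C1C=CC(=O)[C@H:1]2[O:4][N:2]=[C:3](Cl)[C@@:5]12F`, what numbers can each be quoted as the barrier of the one saddle point?

Two bonds have to be made. C3-C5 forms between the chlorine-bearing carbon of `[O-:4][N+:2]#[C:3]Cl` and the fluorine-bearing ring carbon of `O=C1C=CC(=O)[C:5](F)=[CH:1]1`. O4-C1 forms between the terminal oxygen and the neighbouring ring carbon, the one that carries a hydrogen. As drawn, C3-N2 goes from a triple to a double bond, and C5-C1 drops to a single bond. Nothing is broken outright. At the transition state the reacting atoms form a ring of five atoms. The product is `O=C1C=CC(=O)[C@]2(F)C(Cl)=NO[C@H]12`, in which the new heterocycle is joined to the carbon ring of the quinone.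

How high is the saddle point, and how does the answer depend on the kind of energy and on the level of theory? A convention comes in at this point: unless something else is named, an energy here is an electronic energy at ωB97M-V/def2-TZVP on geometries from B3LYP-D3(BJ)/def2-SVP in the gas phase, and a barrier is counted from the separated molecules. Under this convention the calculation finds a barrier of 10.1 kcal/mol in electronic energy above the separated molecules at ωB97M-V/def2-TZVP//B3LYP-D3(BJ)/def2-SVP in the gas phase.

Now the kind of energy. Zero-point energy is the vibrational energy that a molecule keeps even in its ground vibrational state. With it included, the result is a barrier of 10.6 kcal/mol in electronic energy with zero-point energy above the separated molecules at ωB97M-V/def2-TZVP//B3LYP-D3(BJ)/def2-SVP in the gas phase. The thermal terms then lead to a barrier of 9.7 kcal/mol in enthalpy above the separated molecules at ωB97M-V/def2-TZVP//B3LYP-D3(BJ)/def2-SVP in the gas phase. What does the step to free energy do? According to the frequencies, going from electronic energy to free energy (harmonic, 1 atm) at B3LYP-D3(BJ)/def2-SVP in the gas phase raises the barrier, counted from the separated molecules, by 14.0 kcal/mol. On the reference energies this appears as a barrier of 24.1 kcal/mol in free energy (harmonic, 1 atm) above the separated molecules at ωB97M-V/def2-TZVP//B3LYP-D3(BJ)/def2-SVP in the gas phase. Treating the low modes differently yields a barrier of 23.5 kcal/mol in free energy (low modes after Grimme, 1 atm) above the separated molecules at ωB97M-V/def2-TZVP//B3LYP-D3(BJ)/def2-SVP in the gas phase. The standard state is taken up at the end.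

Next the level of theory, with the geometries kept as they are. Set side by side, the barrier in electronic energy above the separated molecules in the gas phase, always with the saddle point and the minima on both sides as optimised at B3LYP-D3(BJ)/def2-SVP, comes to 5.2 kcal/mol at B3LYP-D3(BJ)/def2-SVP, 8.0 kcal/mol at B3LYP-D3(BJ)/def2-TZVP, 13.9 kcal/mol at M06-2X/def2-TZVP, 8.0 kcal/mol at PBE0-D3(BJ)/def2-TZVP and 10.1 kcal/mol at ωB97M-V/def2-TZVP. Against the geometry's own level, going from B3LYP-D3(BJ)/def2-SVP to B3LYP-D3(BJ)/def2-TZVP//B3LYP-D3(BJ)/def2-SVP, in electronic energy in the gas phase, raises the barrier, counted from the separated molecules, by 2.7 kcal/mol. For the next functional, going from B3LYP-D3(BJ)/def2-SVP to PBE0-D3(BJ)/def2-TZVP//B3LYP-D3(BJ)/def2-SVP, in electronic energy in the gas phase, raises the barrier, counted from the separated molecules, by 2.8 kcal/mol. For the remaining one with a computed shift, going from B3LYP-D3(BJ)/def2-SVP to M06-2X/def2-TZVP//B3LYP-D3(BJ)/def2-SVP, in electronic energy in the gas phase, raises the barrier, counted from the separated molecules, by 8.7 kcal/mol.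

Finally the standard state. With the low modes handled after Grimme, the computed value is a barrier of 21.6 kcal/mol in free energy (low modes after Grimme, 1 M) above the separated molecules at ωB97M-V/def2-TZVP//B3LYP-D3(BJ)/def2-SVP in the gas phase. With the harmonic treatment, the same saddle point stands at a barrier of 22.2 kcal/mol in free energy (harmonic, 1 M) above the separated molecules at ωB97M-V/def2-TZVP//B3LYP-D3(BJ)/def2-SVP in the gas phase.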